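`C[c:9]1[n:10][n:6][cH:2][n:11][n:4]1.C[Se][CH:1]=[CH2:8]>>C[Se][C@H:1]1[C@@:9]2(C)[N:10]=[N:6][C@H:2]([N:11]=[N:4]2)[CH2:8]1`

`C[c:9]1[n:10][n:6][cH:2][n:11][n:4]1.[CH2:1]=[CH2:8]>>C[C@@:9]12[N:10]=[N:6][C@@H:2]([N:11]=[N:4]1)[CH2:8][CH2:1]2`

The pair shown is made of two reactions of a single class: each time, from left to right as drawn, a Diels-Alder reaction of an azine with an alkene or allene.

Same in both, on the left-hand side: an azine, a six-membered ring of four nitrogens and two carbons, with a methyl group on one ring carbon. Labels for my later self: the methyl-bearing carbon is C9, the ring carbon with hydrogen is C2, and the ring runs C9, N10, N6, C2, N11, N4. Its partner on the left is an alkene with the double bond C1-C8. On the right of each reaction stands one bicyclic product with C9 and C2 as bridgeheads, linked by three two-atom bridges: N10-N6, N4-N11 and C1-C8. New on the right: C9-C1 forms and C2-C8 forms, in both members. Nothing is gone outright, but bond orders change. C1-C8 drops to a single bond, as do C9-N4, C9-N10, N11-C2 and N6-C2. N4-N11 rises to a double bond, and N10-N6 rises to a double bond. Between the members one group changes, the one on C1: the methylseleno member has a methylseleno group there, the hydrogen member a hydrogen. Either way the group sits directly on an atom whose bonds change: on the alkene carbon C1 on the left, and on the same C1 on the right, where C1 carries the new bond to C9.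

Right-hand side less left-hand side, taken between the separate, relaxed molecules of the two sides: that is either member's reaction energy; the same structures, those optimised at B3LYP-D3(BJ)/def2-SVP, are used at both levels; which member has the lower, that is the more negative, reaction energy is said only for differences above 1.0 kcal/mol; the four reaction energies are electronic energies, computed for the gas phase.

At B3LYP/def2-SVP, -11.5 kcal/mol is computed as the reaction energy of the methylseleno member, -18.1 kcal/mol as that of the hydrogen member; the difference comes to 6.6 kcal/mol, and the lower value belongs to the hydrogen member.

The methylseleno member has a reaction energy of -22.3 kcal/mol at B3LYP-D3(BJ)/def2-SVP, the hydrogen member one of -24.9 kcal/mol; the hydrogen member's reaction energy is the lower of the two, by 2.6 kcal/mol.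

On paper, the hydrogen member's reaction forwards and the methylseleno member's backwards add up to an exchange, whose energy is the hydrogen member's reaction energy less the methylseleno member's.

As the level changes, the methylseleno member's reaction energy shifts by -10.8 kcal/mol, the hydrogen member's by -6.8 kcal/mol; that takes the difference from -6.6 kcal/mol to -2.6 kcal/mol: a change of 4.0 kcal/mol.

The count for this class covers 319 pairs built from 277 reactions: this change of level shifts a reaction energy by 10.3 kcal/mol and the difference within a pair by 1.0 kcal/mol, median sizes; in eight pairs out of ten the difference changes by at most 2.0 kcal/mol; a lower member can be named at B3LYP/def2-SVP in 261 pairs: at B3LYP-D3(BJ)/def2-SVP the same member is lower in 209, the other in 1, and the call is too close in 51; this pair was itself counted for the class.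

For one more pair from the class, the difference at B3LYP/def2-SVP is kept as the estimate at B3LYP-D3(BJ)/def2-SVP, with 2.0 kcal/mol either way covering eight cases out of ten; the ranking is kept in 209 of 261 ranked pairs; a difference changes by 1.0 kcal/mol in the median, a reaction energy on its own shifts by 10.3 kcal/mol: at least twice as much; what is measured is the change of level, not the error of either level.

This pair's own difference changes by 4.0 kcal/mol between the two settings, outside the rule's 2.0 kcal/mol; and the hydrogen member keeps the lower reaction energy from B3LYP/def2-SVP to B3LYP-D3(BJ)/def2-SVP.

How often such an estimate holds was counted on some computed cases of the class; for further cases it may hold less often.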